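Start with the groups on and next to the reacting atoms, straight off the drawing: `C[C@:7]12[CH:4]=[CH:10][C@H:9]([O:11][C:8]1=O)[CH:5]=[C:6]2CO>>C[c:7]1[cH:4][cH:10][cH:9][cH:5][c:6]1CO.O=[C:8]=[O:11]`. C7 carries a methyl group and no hydrogen. C8 is the carbonyl carbon of the ester group, and O11 is the ester's ring oxygen. C9 carries one hydrogen and O11. Next door to C7 sits C6, which carries the hydroxymethyl group. C4, C10 and C5 each carry one hydrogen. The methyl group and the hydroxymethyl group therefore stand on neighbouring carbons, C7 and C6, while C9 carries no carbon substituent outside the rings.

The step drawn here, read from left to right, is a retro-Diels-Alder loss of carbon dioxide from the bicyclic adduct of a 2-pyrone and an alkyne.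

Now the molecules one at a time. The reactant, `C[C@@:7]12[CH:4]=[CH:10][C@@H:9]([CH:5]=[C:6]1CO)[O:11][C:8]2=O`, is a bicycle with C7 and C9 as its bridgeheads. Three bridges of two atoms each join them: C4 and C10, C6 and C5, and C8 and O11. The first two bridges each hold a carbon-carbon double bond, and the third is the ester. One product, `C[c:7]1[cH:4][cH:10][cH:9][cH:5][c:6]1CO`, is a benzene ring made of the six carbons C7, C4, C10, C9, C5 and C6, with the methyl group on C7 and the hydroxymethyl group on C6. The other product, `O=[C:8]=[O:11]`, is carbon dioxide, built from C8, O11 and the carbonyl oxygen.

What has to happen between the two ends: two bonds break, C7-C8 and C9-O11, and no new bond forms between separate fragments. Cutting those two bonds takes the whole ester bridge out as one small molecule. Inside that bridge, O11-C8 rises to a double bond. In the ring, C4-C10 and C6-C5 are drawn double in the reactant, C7-C4, C7-C6, C10-C9 and C9-C5 are drawn single, and in the product each of them is a bond of the benzene ring. The methyl group stays on C7, the hydroxymethyl group stays on C6, and C9 keeps its hydrogen. The question for this step is where along the path the saddle point lies, measured on the two breaking bonds, C7-C8 and C9-O11.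

At B3LYP-D3(BJ)/def2-SVP in the gas phase: electronic energies, counted from the minimum at the reactant end of the path; a bond's progress is the share made of its change in Wiberg bond order between the path's two ends. 13.6 kcal/mol is the barrier, -53.7 kcal/mol the reaction energy. The saddle point in numbers: C7-C8 1.77 Å (bond order 0.64) and C9-O11 1.92 Å (bond order 0.45). 39%: so far, on the mean, the two breaking bonds have come at the saddle point; over 372 steps of the class, computed alike, the median is 39%, and the middle eight tenths run from 36% to 41%: this step lies inside that span. Of these steps the half with a reaction energy of -53.4 kcal/mol or under has its saddle points at a median of 39%, the other half at 39%: within a point of each other: in this class the two halves do not part; this step is of the more downhill half. Beside two other classes computed alike, from the most downhill on, each with its median reaction energy and the median of how far the bonds have come at its saddle points: this step's class, 372 steps: -53.4 kcal/mol, 39%; a [3,3]-sigmatropic rearrangement of an allylic cyanate or thiocyanate to an isocyanate or isothiocyanate, 168 steps: -29.7 kcal/mol, 38%; a Cope rearrangement, 509 steps: -2.0 kcal/mol, 49%. Of every 100 steps of this step's class 0 have the bond in C7-C8's place further along at the saddle point, 83 the one in C9-O11's place, and in 17 the two are level or no call can be made; in this step C9-O11 is the further along. A next step of this step's class has 3 points to allow for around the class's median: eight of ten or more of its steps keep within that.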